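`C=C/[CH:1]=[N+:2](/C)[CH2-:7].FC(F)(F)[CH:8]=[CH2:3]>>C=C[C@H:1]1[N:2](C)[CH2:7][C@H:8](C(F)(F)F)[CH2:3]1`

`C=C/[CH:1]=[N+:2](/C)[CH2-:7].CO[CH:8]=[CH2:3]>>C=C[C@@H:1]1[N:2](C)[CH2:7][C@@H:8](OC)[CH2:3]1`

The two reactions shown share their class: either one, taken from left to right as drawn, is a 1,3-dipolar cycloaddition of an azomethine ylide to an alkene.

In both reactions the left-hand side holds the same azomethine ylide, `C=C/[CH:1]=[N+:2](\[CH2-:7])C`: a chain of C1, N2 and C7, with a vinyl group on C1, a methyl group on N2, a formal positive charge on N2 and a formal negative charge on C7. Beside it stands an alkene with the double bond C3-C8, in which C3 is a methylene end and C8 bears the group that varies. In the trifluoromethyl member this alkene is `[CH2:3]=[CH:8]C(F)(F)F`, in the methoxy member `[CH2:3]=[CH:8]OC`. The right-hand side is one neutral molecule, `C=C[C@@H:1]1[CH2:3][C@@H:8](C(F)(F)F)[CH2:7][N:2]1C` for the trifluoromethyl member and `C=C[C@H:1]1[CH2:3][C@H:8](OC)[CH2:7][N:2]1C` for the methoxy member, with a ring of five atoms: C1, N2, C7, C8 and C3. In both members two bonds form, C1-C3 and C7-C8. C1-N2 drops to a single bond, and C3-C8 drops to a single bond. The formal charges on N2 and C7 are gone. The changed group is a trifluoromethyl group in the trifluoromethyl member, joined through carbon, and a methoxy group in the methoxy member, joined through oxygen. On both sides it sits directly on C8, an atom whose bonds change: on the left on an alkene carbon, on the right on a ring carbon bonded to C7 and C3.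

Neither the kind of energy nor the medium changes: each number is an electronic reaction energy in the gas phase; at neither level is a structure relaxed again: reactants and products stand as optimised at B3LYP-D3(BJ)/def2-SVP; for both members the reaction energy is taken between the separate, relaxed molecules of the two sides, right-hand side less left-hand side; a difference of 1.0 kcal/mol or less is too close to call; above that, the lower reaction energy is the more negative or less positive one. At B3LYP/def2-SVP the trifluoromethyl member shows a reaction energy of -58.3 kcal/mol, the methoxy member one of -49.9 kcal/mol: a difference of 8.4 kcal/mol, and the trifluoromethyl member lies lower. The trifluoromethyl member's reaction energy at B3LYP-D3(BJ)/def2-SVP amounts to -65.5 kcal/mol, the methoxy member's to -56.3 kcal/mol; the trifluoromethyl member's reaction energy is the lower of the two, by 9.2 kcal/mol. The methoxy member's reaction energy less the trifluoromethyl member's equals the energy of an exchange on paper, in which the methoxy member's reaction runs forwards and the trifluoromethyl member's backwards. The trifluoromethyl member's reaction energy shifts by -7.2 kcal/mol between B3LYP/def2-SVP and B3LYP-D3(BJ)/def2-SVP; the methoxy member's shifts by -6.4 kcal/mol; with its sign, the difference is +8.4 kcal/mol before and +9.2 kcal/mol after the change, 0.8 kcal/mol apart. The count for this class covers 603 pairs built from 487 reactions: the median shift of a reaction energy is 7.7 kcal/mol in size, the median change of a difference 0.8 kcal/mol; eight in ten differences change by 1.4 kcal/mol or less; of 487 pairs with a lower member at B3LYP/def2-SVP, that member is still the lower at B3LYP-D3(BJ)/def2-SVP in 442, the other one in 2, and the call is too close in 43; the pairs counted for the class include this pair. For a pair of the class that was not counted, estimate the difference at B3LYP-D3(BJ)/def2-SVP by the one at B3LYP/def2-SVP; eight times out of ten the two lie within 1.4 kcal/mol; of the 487 ranked pairs the ranking survives in 442; single reaction energies are shifted at least twice as much, 7.7 kcal/mol against 0.8 kcal/mol in the median; agreement between the two settings is counted; the accuracy of either level is a separate matter. In this pair the difference changes by 0.8 kcal/mol, within the rule's 1.4 kcal/mol; at B3LYP/def2-SVP as at B3LYP-D3(BJ)/def2-SVP, the lower reaction energy belongs to the trifluoromethyl member.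

How often such an estimate holds was counted on some computed cases of the class; for further cases it may hold less often.

The reaction energies are better taken from ωB97M-V/def2-TZVP, which on the same geometries gives -73.3 kcal/mol for the trifluoromethyl member and -65.0 kcal/mol for the methoxy member.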